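In the reaction `CC(C)(C)OC(=O)[C:2]#[C:5][CH2:1][O:8][CH:6]=[CH2:7]>>CC(C)(C)OC(=O)[C:2]([CH2:7][CH:6]=[O:8])=[C:5]=[CH2:1]`, C7-C2 forms as a new bond and O8-C1 breaks. As drawn, from left to right, this step is a propargyl Claisen-type [3,3]-sigmatropic rearrangement to an allene.

The reactant `[CH2:7]=[CH:6][O:8][CH2:1][C:5]#[C:2]C(=O)OC(C)(C)C` is an open-chain tert-butyl ester with a carbon-carbon triple bond between C2 and C5. C2 carries the ester group directly and has no hydrogen. C5, also without hydrogen, is bonded to C1, a methylene carbon, and C1 is bonded to the ether oxygen O8. On its other side O8 is bonded to C6, which bears a single hydrogen and is doubly bonded to C7, a terminal methylene carbon. The chain from C2 to C7 runs through C5, C1, O8 and C6, and the new bond joins its two ends. These six atoms are the reacting atoms, and at the saddle point they form a ring of six atoms.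

C6-O8 rises to a double bond, C7-C6 drops to a single bond, and C1-C5 rises to a double bond. C5-C2, a triple bond in the reactant, is a double bond in the product. The product `[CH2:1]=[C:5]=[C:2]([CH2:7][CH:6]=[O:8])C(=O)OC(C)(C)C` has two new groups: an aldehyde at C6, and an allene running through C2, C5 and C1. C2 now bears the ester group and the methylene carbon C7, and C1 is a methylene end.

The geometries come from B3LYP-D3(BJ)/def2-SVP; the barriers, electronic energies in the gas phase, count from the reactant at its lowest located minimum. This step's barrier is 26.9 kcal/mol at B3LYP-D3(BJ)/def2-SVP and 27.2 kcal/mol at B3LYP-D3(BJ)/def2-TZVP: it moves by +0.3 kcal/mol. That move has a median of -1.1 kcal/mol in its class (112 steps computed alike) and runs from -1.8 kcal/mol to +0.3 kcal/mol in eight of ten: this step lies at the upper edge of that span. For a next step of this class computed alike: add the class's median to the barrier at B3LYP-D3(BJ)/def2-SVP and allow for 1.4 kcal/mol: so near the sum came to the barrier at B3LYP-D3(BJ)/def2-TZVP in eight of ten or more of these steps. For this step too the sum came within the allowance: 25.8 kcal/mol, 1.4 kcal/mol from its barrier at B3LYP-D3(BJ)/def2-TZVP.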